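Let us start with what the forecaster had in front of it: the structures, the bonds that change, the level, the medium and the question. It had no number from the calculation, no length, no energy and no charge. We put the same drawing on the board: `CO[c:6]1[cH:4][cH:3]c(=O)o[cH:7]1.C[C:9]#[C:5]C=O>>CO[C:6]1=[CH:4][C@@H:3]2C(=O)O[C@H:7]1[C:5](C=O)=[C:9]2C`. As drawn, from left to right, this step is a Diels-Alder reaction of a 2-pyrone with an alkyne. Partner A is `CO[c:6]1[cH:4][cH:3]c(=O)o[cH:7]1`, which bears C3, C4, C6 and C7, and partner B is `C[C:9]#[C:5]C=O`, which bears C5 and C9.

Let us read the drawing slowly. Partner A is a six-membered ring with one oxygen in it. The methoxy group stands on C6. C3 is joined to the lactone carbonyl carbon, and C7 is joined to the ring oxygen. In partner B the aldehyde group stands on C5 and the methyl group on C9. Two bonds form, C3-C9 and C7-C5, and no bond breaks. As drawn, C4-C6 rises to a double bond, and C3-C4 and C6-C7 drop to a single bond. The triple bond C9-C5 is drawn double in the product.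

The forecaster reasoned that the ring oxygen and the methoxy group would feed electron density toward C7, but was probably mistaken about the ring oxygen, which feeds C6 and C3 instead. It expected C7 to be the nucleophilic end of the diene and C3 to be the poorer end. The forecaster reasoned that the aldehyde would make C5 part of a conjugated acceptor, and mistook C5 for the alkyne's electrophilic end, which is the far carbon, C9. On that premise, the pair C7 and C5 should interact the more strongly, and that pair should form the shorter bond at the transition state. The forecaster expected C3-C9 to trail as the longer of the two forming bonds. For the shape of the saddle point, the forecaster expected a central transition state. The forecaster reasoned that the pyrone would pay a price for losing its delocalization. It argued that bending the linear alkyne would cost energy as well. The forecaster assumed that a barrier counted from the complex would still include the tightening of the geometry. It inferred a figure for the barrier from these costs.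

Now we open the calculation and take the geometry of the saddle point. The optimised transition state has a C3-C9 distance of 2.50 Å at the transition state. The forecast of 2.35 Å for C3-C9 was 0.15 Å too short, which counts as a hit. Across the other end of the ring we find a C7-C5 distance of 2.03 Å. The forecast of 2.18 Å for C7-C5 was 0.15 Å too long, which counts as a hit. For scale, the finished molecule has a C3-C9 distance of 1.53 Å at the product end of the path and a C7-C5 distance of 1.52 Å.

How far have the two forming bonds come by this point? One convention goes on the board: the charges are IAO charges and the bond orders are of Wiberg's kind, in the IAO basis, at B3LYP-D3(BJ)/def2-SVP. The calculation has C3-C9 with a bond order of 0.22 at the transition state and C7-C5 with a bond order of 0.42. C3-C9 has made 22% of its change in bond order, and C7-C5 has made 43% of its change in bond order. On average the two forming bonds stand at 33% of their change in bond order. The blind forecast that the transition state would be central does not hold: the saddle point is early. At the transition state, C7-C5 is further along than C3-C9. The calculation attaches to this a synchronicity of 0.68 at the transition state. The path runs in one stage.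

What is happening inside the pyrone ring meanwhile? We read C4-C6 with a bond order of 1.34 at the transition state, C3-C4 with a bond order of 1.49 and C6-C7 with a bond order of 1.26. Partner B adds C9-C5 with a bond order of 2.24.

What do the frontier orbitals show? On the board go the HOMO of partner A at -6.2 eV at B3LYP-D3(BJ)/def2-SVP and the LUMO of partner B at -1.8 eV at B3LYP-D3(BJ)/def2-SVP. The gap from the HOMO of partner A to the LUMO of partner B at B3LYP-D3(BJ)/def2-SVP, 4.4 eV, is smaller than the gap from the HOMO of partner B to the LUMO of partner A at B3LYP-D3(BJ)/def2-SVP, 5.5 eV. Where does the charge go? Partner A has given up 0.05 e of charge at the transition state, and partner B has taken up 0.05 e of charge at the transition state.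

Now we need energies, and one convention covers them: unless something else is named, an energy here is a free energy (harmonic, 1 atm) at ωB97M-V/def2-TZVP on geometries from B3LYP-D3(BJ)/def2-SVP in the gas phase, and a barrier is counted from the complex of the two partners. We begin with the cost of bending the two molecules. The electronic distortion energy of partner B at B3LYP-D3(BJ)/def2-SVP in the gas phase, 15.3 kcal/mol, is smaller than that of partner A, 17.7 kcal/mol. The 17.7 kcal/mol of electronic energy to distort partner A, the 15.3 kcal/mol of electronic energy to distort partner B and the electronic interaction energy of -22.0 kcal/mol between them add up to the barrier of 11.0 kcal/mol in electronic energy above the separated molecules at B3LYP-D3(BJ)/def2-SVP in the gas phase.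

Turning to free energy, the step as a whole carries a reaction energy of -30.2 kcal/mol in free energy (harmonic, 1 atm) between the minima at the two ends of the path at ωB97M-V/def2-TZVP//B3LYP-D3(BJ)/def2-SVP in the gas phase. And how high is the climb from the complex? The calculation gives a 28.6 kcal/mol barrier in free energy (harmonic, 1 atm) above the complex of the two partners at ωB97M-V/def2-TZVP//B3LYP-D3(BJ)/def2-SVP in the gas phase. The blind forecast of 27.0 kcal/mol for the barrier in free energy (harmonic, 1 atm) above the complex of the two partners at ωB97M-V/def2-TZVP//B3LYP-D3(BJ)/def2-SVP in the gas phase was 1.6 kcal/mol too low, which counts as a hit.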